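As drawn, both reactants, `C[C:9](=[O:7])[N:6](C(F)(F)F)[Si:4](C)(C)C` and `C[C:9](=[O:7])[N:6](C(F)F)[Si:4](C)(C)C`, carry three groups on N6: the acetyl group through its carbonyl carbon C9, the trimethylsilyl group through Si4, and a fluorinated carbon. O7 is the oxygen double-bonded to C9. The products, `C/[C:9](=[N:6]\C(F)(F)F)[O:7][Si:4](C)(C)C` and `C/[C:9](=[N:6]\C(F)F)[O:7][Si:4](C)(C)C`, have Si4 on O7. In the one step, Si4-O7 forms, Si4-N6 breaks, N6-C9 rises to a double bond and C9-O7 drops to a single bond. The two reactions differ at one atom: the trifluoromethyl member has a fluorine where the difluoromethyl member has a hydrogen. That group stands directly on N6, an atom that loses its bond to Si4.

The forecaster reasoned that the trifluoromethyl group would pull electron density off N6 with the stronger effect. That pull would make O7 a weaker nucleophile, and it should by itself raise the barrier. It argued that the same group would stabilise the negative charge gathering on N6 and would make N6 a better leaving group. It assumed that a nitrogen bearing this group would be a poor donor and would leave the reactant destabilised. The forecaster judged that these effects would outweigh the weaker nucleophile at O7, since breaking Si4-N6 should be the more demanding part of the shift. The forecaster concluded that the trifluoromethyl member would have the lower barrier, and it guessed a size for the gap.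

Barriers are counted from the reactant at its lowest located minimum; unless something else is named they are given in electronic energy, in the gas phase, at ωB97M-V/def2-TZVP//B3LYP-D3(BJ)/def2-SVP. The direction comes first. The blind forecast that the trifluoromethyl member would have the lower barrier holds: the barrier in electronic energy above the reactant at its lowest located minimum at ωB97M-V/def2-TZVP//B3LYP-D3(BJ)/def2-SVP in the gas phase for the trifluoromethyl member, 13.5 kcal/mol, is lower than that for the difluoromethyl member, 16.2 kcal/mol. The blind forecast of 2.0 kcal/mol for the gap by which the trifluoromethyl member would lie below the other, both barriers taken in electronic energy above the reactant at its lowest located minimum at ωB97M-V/def2-TZVP//B3LYP-D3(BJ)/def2-SVP in the gas phase, came out 0.7 kcal/mol too small, which counts as a hit. The barrier in electronic energy above the reactant at its lowest located minimum at ωB97M-V/def2-TZVP//B3LYP-D3(BJ)/def2-SVP in the gas phase of the trifluoromethyl member lies 2.7 kcal/mol below that of the difluoromethyl member.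

Now the two transition states, bond by bond. The changed group stands on N6, and the bond to ask about is Si4-N6. In the optimised structures, the two members are about the same in the Si4-N6 distance and the synchronicity, all at the transition state. The other bond at Si4 is the one that forms to O7. The calculation finds that Si4-O7 at the transition state of the difluoromethyl member, 1.99 Å, is shorter than that bond at the transition state of the trifluoromethyl member, 2.07 Å. By bond order is meant the Wiberg bond order in the IAO basis, at B3LYP-D3(BJ)/def2-SVP. On how far the bonds have come, the mean share of their change in bond order that the two forming and breaking bonds have made at the transition state of the difluoromethyl member, 52%, is larger than that at the transition state of the trifluoromethyl member, 45%. The transition state is central in both members. At the end of the step, the reaction energy in electronic energy between the separate, relaxed molecules of the two sides at ωB97M-V/def2-TZVP//B3LYP-D3(BJ)/def2-SVP in the gas phase for the difluoromethyl member, 1.1 kcal/mol, is higher than that for the trifluoromethyl member, -4.1 kcal/mol. Beside the barriers named so far stands a second pair: the barrier in electronic energy above the reactant at its lowest located minimum at B3LYP-D3(BJ)/def2-SVP in the gas phase for the difluoromethyl member, 18.3 kcal/mol, is higher than that for the trifluoromethyl member, 15.3 kcal/mol.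

Does the Si4-O7 distance at the transition state go along with the barrier here?

In this pair the lower barrier in electronic energy above the reactant at its lowest located minimum at ωB97M-V/def2-TZVP//B3LYP-D3(BJ)/def2-SVP in the gas phase goes with the longer Si4-O7 distance at the transition state.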